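`C[C:7](=[CH2:3])[CH-:2][N+:6](c1ccccc1)=[CH2:1]`

A phenyl group sits on N6 and a methyl group on C7 in the step drawn as `C[C:7](=[CH2:3])[CH-:2][N+:6](c1ccccc1)=[CH2:1]>>C[C:7]1=[CH:2][N:6](c2ccccc2)[CH2:1][CH2:3]1`. As drawn, from left to right, this step is a 1,5-electrocyclisation of a C-vinyl azomethine ylide. The reactant is an open chain of five atoms, running C1, N6, C2, C7, C3, with a double bond at each end of the chain: N6-C1 at one end and C7-C3 at the other. Its two formal charges stand next to each other, plus on N6 and minus on C2, and the molecule as a whole is neutral. C2, in the middle of the chain, bears one hydrogen. C7 bears no hydrogen, and its three partners are the methyl carbon, C2 and C3. The two chain ends, C1 and C3, are methylene ends with two hydrogens each. The product is a neutral five-membered ring with one nitrogen atom, and it carries no formal charge. The new bond is C1-C3, which joins the two methylene ends, and no bond between two atoms is gone. N6-C1 drops to a single bond, which leaves N6 as a neutral nitrogen with three carbon partners. C7-C3 drops to a single bond as well. C2-C7 rises to a double bond, the one double bond of the new ring. Reaction energies are differences between the reactant and the product, each at its lowest located minimum; the geometries come from B3LYP-D3(BJ)/def2-SVP and stay the same at both levels; all energies are electronic energies in the gas phase. From B3LYP-D3(BJ)/def2-SVP to B3LYP-D3(BJ)/def2-TZVP this step's reaction energy goes from -45.4 kcal/mol to -41.5 kcal/mol, a shift of +3.9 kcal/mol. Over 124 counted steps of this class, the median shift is +2.9 kcal/mol and eight of ten fall between +2.3 kcal/mol and +3.9 kcal/mol; among those counted, this step lies at the upper end of that span. As to a further step of the class, the estimate of the reaction energy at B3LYP-D3(BJ)/def2-TZVP is the value at B3LYP-D3(BJ)/def2-SVP plus 2.9 kcal/mol; the margin is 1.0 kcal/mol (how far the span above reaches from its median); the margin is on the shift between the two levels alone, not on how accurate either level is. Applied to this step, the rule turns -45.4 kcal/mol into -42.5 kcal/mol (plus 2.9 kcal/mol); the value computed at B3LYP-D3(BJ)/def2-TZVP is -41.5 kcal/mol; 1.0 kcal/mol apart, inside the margin.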